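Let us begin with what is drawn on the board: `C[B:1](C)[O:8][CH:6]=[CH2:9].Fc1cccc([CH:2]=[O:3])c1>>C[B:1](C)[O:3][C@H:2](c1cccc(F)c1)[CH2:9][CH:6]=[O:8]`. Partner A is `[CH2:9]=[CH:6][O:8][B:1](C)C`, which bears B1, C6, O8 and C9, and partner B is `[O:3]=[CH:2]c1cccc(F)c1`, which bears C2 and O3. B1 bears two methyl groups and O8. O8 is bonded to C6, which carries one hydrogen and is double-bonded to C9, a methylene end. C2 carries one hydrogen, is double-bonded to O3, and is bonded to a benzene ring with fluorine at the meta position.

The step drawn here, read from left to right, is an aldol addition of a boron enolate to an aldehyde over a ring of six in which boron passes from the enolate's oxygen to the aldehyde's.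

Two bonds form, C9-C2 and B1-O3, and one breaks, O8-B1. C6-O8 rises to a double bond, C9-C6 drops to a single bond, and O3-C2 drops to a single bond. So we have questions to put. How long are the forming and breaking bonds at the transition state? How far has each come? Which way does charge move between the partners, and what does it cost to bend each of them into shape?

At the transition state, B1, O3, C2, C9, C6 and O8 form a ring of six atoms, a chair. The optimised structure has 2.17 Å for C9-C2 and 1.56 Å for B1-O3 and 1.54 Å for O8-B1 at the transition state. Next to these lengths we write the ends of the path: O8-B1 measuring 1.38 Å at the reactant end of the path, then C9-C2 measuring 1.53 Å at the product end of the path and B1-O3 measuring 1.37 Å.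

We fix our terms here: the charges are IAO charges and the bond orders are of Wiberg's kind, in the IAO basis, at B3LYP-D3(BJ)/def2-SVP. Now, how far has each bond come? C9-C2 has made 38% of its change in bond order at the transition state, B1-O3 has made 58% of its change in bond order, and O8-B1 has made 35% of its change in bond order. Of the two bonds at boron, B1-O3 is further along than O8-B1 at the transition state. Where does this place the saddle point between reactant and product? The transition state is central, and the three forming and breaking bonds have made 43% of their change in bond order on average at the transition state.

What motion crosses the saddle point? The calculation finds a single imaginary frequency of 233i cm-1, and C9-C2 makes up 94% of the stretching of the three forming and breaking bonds in the imaginary mode.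

And the electrons? Partner B has given up 0.05 e of charge at the transition state, and partner A has taken up 0.05 e of charge at the transition state. On the orbital side, the gap from the HOMO of partner B to the LUMO of partner A at B3LYP-D3(BJ)/def2-SVP, 7.3 eV, is larger than the gap from the HOMO of partner A to the LUMO of partner B at B3LYP-D3(BJ)/def2-SVP, 4.7 eV.

Now we turn to energies. The setting, unless another is named: electronic energy, ωB97M-V/def2-TZVP//B3LYP-D3(BJ)/def2-SVP, the gas phase, with a barrier measured from the separated molecules. What does it cost to bend each partner into shape? The electronic distortion energy of partner A at B3LYP-D3(BJ)/def2-SVP in the gas phase, 44.0 kcal/mol, is larger than that of partner B, 10.2 kcal/mol. Opposite this cost stands an electronic interaction energy of -55.5 kcal/mol between the two distorted partners at the transition state at B3LYP-D3(BJ)/def2-SVP in the gas phase.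

How high is the barrier? We arrive at a barrier of 3.9 kcal/mol above the separated molecules, in electronic energy at ωB97M-V/def2-TZVP//B3LYP-D3(BJ)/def2-SVP in the gas phase.

And where does the step end? It closes with a reaction energy that comes to -24.8 kcal/mol between the separate, relaxed molecules of the two sides, in electronic energy at ωB97M-V/def2-TZVP//B3LYP-D3(BJ)/def2-SVP in the gas phase.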